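Bonds to track in `C[Si:2]Cl.C[SiH:5](C)C1CC1>>C[Si@@H:2](Cl)[Si:5](C)(C)C1CC1`: Si2-Si5 forms, Si2-H5 forms, Si5-H5 breaks. The step drawn here, read from left to right, is an insertion of a silylene into the Si-H bond of a hydrosilane. The silylene in this step bears a chlorine atom on its silicon.

Now the partners, atom by atom. The silylene `C[Si:2]Cl` has Si2 with two substituents, a methyl group and the chlorine atom. The hydrosilane `C[SiH:5](C)C1CC1` has Si5 with four: two methyl groups, a cyclopropyl group and H5. In `C[Si@@H:2](Cl)[Si:5](C)(C)C1CC1` Si2 has four substituents: the methyl group, the chlorine atom, the former H5 and Si5. Count for Si5: it loses H5, gets Si2, and still has four substituents. So H5 is the one atom that moves from one silicon to the other. Si2 ends up bonded to both Si5 and the former H5. The cyclopropyl ring has three carbon atoms in the reactant as drawn and three in the product as drawn, and none of its bonds are on my list. Same for the methyl groups and the chlorine atom: bonded where they started, as drawn. Note to self: three bonds to follow, all of them at silicon, and every one of them has H5 or the new silicon-silicon link in it.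

Conventions for these notes, written down once: energies are given in electronic energy at B3LYP-D3(BJ)/def2-SVP in the gas phase and a barrier is counted from the complex of the two partners, unless something else is named. Also, the bond orders are of Wiberg's kind, in the IAO basis. The path runs in one stage.

The atoms to watch along that path are Si2, Si5 and H5. At 1% of the stretch of the path in which the bonds change, the electronic energy at B3LYP-D3(BJ)/def2-SVP in the gas phase is 5.0 kcal/mol above the complex of the two partners, with Si2-Si5 at 2.84 Å (bond order 0.20), Si2-H5 at 1.82 Å (0.31), Si5-H5 at 1.54 Å (0.62). Si5-H5 is the bond that breaks. Si2-H5 and Si2-Si5 are the new bonds.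

Where does the transition state lie? The three forming and breaking bonds have made 55% of their change in bond order at the transition state, on average: by that measure (under 40% early, over 60% late) it is central; where it lies on the way, in per cent of the stretch, is another measure. 57% of the stretch of the path in which the bonds change lies before the transition state. The three bonds to read at that spot are again Si2-Si5, Si2-H5 and Si5-H5. At 57% of the stretch of the path in which the bonds change, the electronic energy at B3LYP-D3(BJ)/def2-SVP in the gas phase is 12.4 kcal/mol above the complex of the two partners, with Si2-Si5 at 2.43 Å (bond order 0.60), Si2-H5 at 1.65 Å (0.62), Si5-H5 at 1.79 Å (0.31). At 57% of that stretch the path is not yet at its end: the energy there lies 46.0 kcal/mol above the minimum at the product end of the path. The calculation gives a -33.6 kcal/mol reaction energy in electronic energy between the minima at the two ends of the path at B3LYP-D3(BJ)/def2-SVP in the gas phase.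

How high is the barrier of this step? The step has a barrier of 12.4 kcal/mol in electronic energy above the complex of the two partners at B3LYP-D3(BJ)/def2-SVP in the gas phase. Right beside it stands a barrier of 8.4 kcal/mol in electronic energy above the complex of the two partners at ωB97M-V/def2-TZVP//B3LYP-D3(BJ)/def2-SVP in the gas phase.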